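Start with what sits on the reacting atoms of the step as drawn, `C[C:8]1=[CH:1][C:5](=O)[C@H:6]1C1CCCC1>>C/[C:8]([CH:1]=[C:5]=O)=[CH:6]/C1CCCC1`. C8 carries a methyl group, C6 carries a cyclopentyl group and one hydrogen, C1 carries one hydrogen, and C5 carries the carbonyl oxygen. The step drawn here, read from left to right, is an electrocyclic ring opening of a cyclobutenone to a vinylketene.

Take the reactant, `C[C:8]1=[CH:1][C:5](=O)[C@H:6]1C1CCCC1`. Its ring has four carbon atoms. Going round that ring, C8 is double-bonded to C1, C1 is single-bonded to C5, C5 is single-bonded to C6, and C6 is single-bonded to C8. C8 and C1 are the two alkene carbons, and C5 is the ketone carbon. C6 is the one saturated carbon of the ring and the stereocentre of the molecule, with the cyclopentyl group attached to it. The ketone carbon therefore has C1 on one side and C6 on the other, and the methyl-bearing carbon C8 is the direct neighbour of the cyclopentyl-bearing carbon C6.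

Four bonds change, and all four show in the drawing. C5-C6 breaks. C5-C1 rises to a double bond. C8-C6 rises to a double bond. C1-C8 drops to a single bond. The carbon-oxygen double bond on C5 is drawn the same on both sides, and the methyl and cyclopentyl groups stay on their carbons.

What is new in `C/[C:8]([CH:1]=[C:5]=O)=[CH:6]/C1CCCC1` is an open chain with the ring gone: C5 now bears two double bonds, one to oxygen and one to C1, and C6 is an alkene carbon with no stereocentre left, drawn with its cyclopentyl group trans to the methyl group on C8.

Gas phase, electronic energies, barriers from the reactant at its lowest located minimum; the geometries come from B3LYP-D3(BJ)/def2-SVP. This step's barrier is 29.2 kcal/mol at B3LYP/def2-SVP and 29.9 kcal/mol at B3LYP-D3(BJ)/def2-SVP: it moves by +0.7 kcal/mol. The class's own record, 578 steps computed alike: a median move of -0.5 kcal/mol, eight of ten from -1.3 kcal/mol to +0.1 kcal/mol: this step lies over the upper end of that span. The class's median move, -0.5 kcal/mol, is small: what counts on a next step of this class computed alike is the allowance: the barrier at B3LYP/def2-SVP with the median added came within 0.8 kcal/mol of the barrier at B3LYP-D3(BJ)/def2-SVP in eight of ten or more of these steps. For this step the sum did not come within the allowance: 28.7 kcal/mol, 1.2 kcal/mol from its barrier at B3LYP-D3(BJ)/def2-SVP.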